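Notes to self on the fragmentation of `CC(CC=O)ON` into `C=CC` and `NOC=O`. The forecaster's first thought on seeing the structures was that this would be a four-centre fragmentation running through one cyclic arrangement. Written with labels the step is `C[CH:7]([O:6]N)[CH2:8][CH:4]=O>>C[CH:7]=[CH2:8].N[O:6][CH:4]=O`. Reading the drawing: C4 is the aldehyde carbon and hangs on the methylene carbon C8. C8 is joined to C7, which carries a methyl group and O6, and O6 carries the amino group. To get to the products, C4-O6 forms, C8-C4 breaks and C7-O6 breaks, and C7-C8 rises to a double bond. The reacting atoms C4, C8, C7 and O6 form a ring of four atoms at the transition state.

The forecaster reasoned that orbital overlap in such a small ring would be poor, so that bonding would be lost at the saddle point. It thought that the carbonyl group on C4 could take up a lone pair of O6 and give some relief. It also reasoned that the amino group should help O6 to leave C7 and to attack C4, and that the methyl group should stabilise the developing alkene. Even with these helps the forecaster expected a costly climb for a fragmentation of this kind.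

On geometry, the forecaster argued that both partial bonds should be stretched out, because a strong carbon-carbon bond would break while a carbon-oxygen bond forms alongside it. It guessed that C8-C4 would be the longer of the two. The forecaster judged that both bonds would stand near the middle of their change, and it concluded that the transition state would be central.

Now the calculation, geometry to begin with. The saddle point is a true one, with a single imaginary frequency of 692i cm-1, and the path runs in one stage. For the new bond from the aldehyde carbon to oxygen, the optimised structure has a C4-O6 distance of 1.59 Å at the transition state, on the way to a C4-O6 distance of 1.34 Å at the product end of the path. On this length, the blind forecast of 1.95 Å for C4-O6 at the transition state is 0.36 Å longer than the calculated value. The carbon-carbon bond that has to go starts from a C8-C4 distance of 1.51 Å at the reactant end of the path, and the saddle point shows a C8-C4 distance of 1.86 Å at the transition state. The forecast of 2.05 Å for C8-C4 is 0.19 Å longer than the calculated value. The third bond of the set goes from a C7-O6 distance of 1.41 Å at the reactant end of the path to a C7-O6 distance of 2.04 Å at the transition state.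

How far has each bond come? A convention to keep in mind for later: charges are IAO charges and bond orders are Wiberg bond orders in the IAO basis, at B3LYP-D3(BJ)/def2-SVP. By that count C4-O6 has covered 60% of the way to its product bond order at the transition state, and C8-C4 has covered 46% of the way to its product bond order. For the bond to the leaving oxygen, C7-O6 has covered 71% of the way to its product bond order. The two breaking bonds can be set side by side: at the transition state, C7-O6 is further along than C8-C4, and the bond order of C8-C4 at the transition state, 0.54, is larger than that of C7-O6, 0.27. The bond that becomes the alkene has a C7-C8 bond order of 1.31 at the transition state. As a whole, on average the three forming and breaking bonds stand at 59% of their change in bond order, and the computed structure comes with a synchronicity of 0.89 at the transition state. Regarding where the saddle point sits along the path, the blind forecast that the transition state would be central holds: this is a central transition state.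

The motion along the imaginary mode is also worth noting: of the stretching of the three forming and breaking bonds in the imaginary mode, C8-C4 makes up 48%, while of the stretching of the three forming and breaking bonds in the imaginary mode, C7-O6 makes up 29%.

Energies come at the end. The convention for them: unless something else is named, an energy here is an electronic energy at ωB97M-V/def2-TZVP on geometries from B3LYP-D3(BJ)/def2-SVP in the gas phase, and a barrier is counted from the minimum at the reactant end of the path. The two ends of the path are linked by a reaction energy in electronic energy between the minima at the two ends of the path at ωB97M-V/def2-TZVP//B3LYP-D3(BJ)/def2-SVP in the gas phase that comes to 5.7 kcal/mol. What does the climb cost? The calculation finds a barrier of 57.9 kcal/mol in electronic energy above the minimum at the reactant end of the path at ωB97M-V/def2-TZVP//B3LYP-D3(BJ)/def2-SVP in the gas phase. As to this height, the blind forecast of 52.0 kcal/mol for the barrier in electronic energy above the minimum at the reactant end of the path at ωB97M-V/def2-TZVP//B3LYP-D3(BJ)/def2-SVP in the gas phase lies 5.9 kcal/mol under the calculated value.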